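`Br[C:1]([CH:7]=[CH2:5])=[CH2:6].CC/[CH:4]=[CH:3]/C=O`

Bonds to make and break: C5-C4 forms and C6-C3 forms, and these two new bonds close the ring. In the same step C7-C1 rises to a double bond, while C5-C7, C1-C6 and C4-C3 each drop to a single bond. Nothing is lost outright; each of those three goes from double to single. Whole thing, labelled: `Br[C:1]([CH:7]=[CH2:5])=[CH2:6].CC/[CH:4]=[CH:3]/C=O>>CC[C@@H:4]1[CH2:5][CH:7]=[C:1](Br)[CH2:6][C@H:3]1C=O`.

Now the partners. The diene is `Br[C:1]([CH:7]=[CH2:5])=[CH2:6]`, a four-carbon chain running C6, C1, C7, C5. C6 and C5 are its methylene ends, and these are the carbons that pick up the new bonds. Bromine sits on C1, an inner carbon of the chain. The other inner carbon, C7, carries one hydrogen.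

The alkene is `CC/[CH:4]=[CH:3]/C=O`. C3 and C4 are its double-bond carbons, each with one hydrogen. C3 carries the aldehyde group and C4 carries the ethyl group, and these two groups are drawn trans across the double bond. The aldehyde carbon has no label, and its carbon-oxygen double bond is drawn the same on both sides of the arrow.

At the transition state the reacting atoms form a ring of six atoms; the shape is exo, and the aldehyde's carbonyl group is s-cis to the C4-C3 double bond.

Product: `CC[C@@H:4]1[CH2:5][CH:7]=[C:1](Br)[CH2:6][C@H:3]1C=O`, a six-membered carbocycle with one ring double bond. Going round, the ring reads C3, C4, C5, C7, C1, C6 and back to C3. Bromine stays on C1, which is now an alkene carbon of the ring with C7 as its partner. The ethyl group stays on C4, next to the methylene C5. The aldehyde group stays on C3, next to the methylene C6. So the ethyl and aldehyde groups end up on neighbouring ring carbons, C6 alone separates C3 from C1, and C4 stands across the ring from C1. C3 and C4 are both drawn as defined stereocentres.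

50 reactions that we have computed ourselves make up a card of this reaction's class: each, as drawn, a Diels-Alder reaction, each with a path that joins its two ends; all of them are computed here along the path that puts the dienophile's carbonyl, cyano or nitro group exo (away from the diene's inner carbons) and places the carbon that bears it 1,3 to the diene's substituted carbon on the new ring, and pair a 2-substituted open-chain diene with an (E)-1,2-disubstituted alkene. Energies are electronic energies at ωB97M-V/def2-TZVP//B3LYP-D3(BJ)/def2-SVP in the gas phase; a barrier counts from the separated molecules. On the card the middle eight tenths of the barriers run from 16.4 kcal/mol to 24.2 kcal/mol, around a median of 19.4 kcal/mol. As an estimate for a member left out, the median of the others has a mean absolute error of 2.6 kcal/mol; for 54% of the members it lies within two kcal/mol. This reaction's own estimate, made without it, is 19.4 kcal/mol. The barrier from the calculation itself is 19.0 kcal/mol. Among the card's barriers this one lies inside the span that holds eight of ten. The estimate is 0.4 kcal/mol too high; this miss is smaller than the card's mean error, 2.6 kcal/mol. At the saddle point, for C5-C4 the card's middle eight tenths run from 2.07 Å to 2.18 Å, the card's estimate is 2.13 Å, the calculated length 2.09 Å; for C6-C3 the card's middle eight tenths run from 2.26 Å to 2.47 Å, the card's estimate is 2.38 Å, the calculated length 2.45 Å. As judged by how far its bonds have changed, the saddle point is early.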